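`C/[N:6]=[CH:9]/[C:2]([N+](=O)[O-])=[CH:3]\[O:1][C:7](C)=O`

I have to make N6-C7 and break O1-C7 in `C/[N:6]=[CH:9]/[C:2]([N+](=O)[O-])=[CH:3]\[O:1][C:7](C)=O>>C[N:6](/[CH:9]=[C:2](/[N+](=O)[O-])[CH:3]=[O:1])[C:7](C)=O`. I read the left side. C7 carries a methyl group and a carbonyl oxygen, and it is bonded to O1. O1 sits on C3. C3 is double-bonded to C2. C2 carries the nitro group and is joined to C9. C9 is double-bonded to N6, which carries a methyl group. So a chain of five atoms runs from O1 to N6, with the acetyl group on O1. On the right side C7 is bonded to N6. The step drawn here, read from left to right, is a 1,5-shift of an acyl group from oxygen to nitrogen. The chain between the two ends has to change with it. N6-C9 drops to a single bond. C9-C2 rises to a double bond. C2-C3 drops to a single bond. C3-O1 rises to a double bond. O1 ends as the aldehyde oxygen on C3, and the nitro group stays on C2.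

Now my questions. How high is the saddle point between these two minima? What do I mean when I say the barrier? How far does that number move when the geometries stay put and only the level changes? Where does the step leave me in energy?

I fix the convention now: barriers are counted from the reactant at its lowest located minimum; unless something else is named they are given in electronic energy, in the gas phase, at ωB97M-V/def2-TZVP//B3LYP-D3(BJ)/def2-SVP. In the calculation the step crosses a barrier of 7.9 kcal/mol in electronic energy above the reactant at its lowest located minimum at ωB97M-V/def2-TZVP//B3LYP-D3(BJ)/def2-SVP in the gas phase.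

I keep the structures and change the level. With the saddle point and the minima on both sides kept as optimised at B3LYP-D3(BJ)/def2-SVP, the barrier in electronic energy above the reactant at its lowest located minimum in the gas phase comes to 5.0 kcal/mol at B3LYP-D3(BJ)/def2-SVP, 5.2 kcal/mol at B3LYP-D3(BJ)/6-31G(d), 6.8 kcal/mol at ωB97X-D/def2-SVP and 7.9 kcal/mol at ωB97M-V/def2-TZVP. Now I take the shifts against the geometry's own level, one at a time. Set against B3LYP-D3(BJ)/def2-SVP, B3LYP-D3(BJ)/6-31G(d)//B3LYP-D3(BJ)/def2-SVP moves the barrier, counted from the reactant at its lowest located minimum, by 0.2 kcal/mol, which counts as about the same, both in electronic energy in the gas phase. Set against B3LYP-D3(BJ)/def2-SVP, ωB97X-D/def2-SVP//B3LYP-D3(BJ)/def2-SVP raises the barrier, counted from the reactant at its lowest located minimum, by 1.8 kcal/mol, both in electronic energy in the gas phase.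

Last, I go to the far end of the path. The step ends with a reaction energy of -8.6 kcal/mol in electronic energy between the minima at the two ends of the path at B3LYP-D3(BJ)/def2-SVP in the gas phase. The step has a reaction energy of -6.6 kcal/mol in electronic energy between the minima at the two ends of the path at ωB97M-V/def2-TZVP//B3LYP-D3(BJ)/def2-SVP in the gas phase.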